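I start from the step as drawn: `C[Si](C)(C)[C:6](=[O:9])[CH:7]=[C:8]=[O:2].C1C[C:3](=[O:4])C1>>C[Si](C)(C)[C:6]1=[CH:7][C:8](=[O:2])[O:4][C:3]2(CCC2)[O:9]1`.

The forecaster thought at once of the ketene carbon C8 as a strongly electrophilic centre. It reasoned that the lone pair on O4 could attack C8 in the plane of the acyl group and that the chain from O9 to C8 would need no distortion for this.

As drawn, from left to right, this step is a [4+2] cycloaddition of an alpha-oxoketene with a carbonyl compound to a 1,3-dioxin-4-one. Partner A is `C[Si](C)(C)[C:6](=[O:9])[CH:7]=[C:8]=[O:2]`, which bears O2, C6, C7, C8 and O9, and partner B is `[O:4]=[C:3]1CCC1`, which bears C3 and O4.

I read the drawing now. C8 is the middle carbon of the ketene. C6 bears the trimethylsilyl group and the acyl oxygen O9. Two bonds form, O9-C3 and C8-O4. C3-O4 drops to a single bond. O9-C6 and C7-C8 drop to single bonds as well, and C6-C7 rises to a double bond. The product as drawn holds a six-membered ring joined at one carbon to the four-membered ring.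

Back to the forecaster. The forecaster judged O9 to be a modest nucleophile. It thought C3 would become receptive only once the attack on C8 was under way. The forecaster expected C8-O4 to be the shorter of the two new bonds at the transition state, with O9-C3 still long. The forecaster concluded that the transition state would be central, because one bond would be largely made while the other would only be beginning. The forecaster reasoned that the electronic barrier would be low. It reasoned that the free-energy barrier would come mainly from the entropy cost of bringing two molecules together.

Now I turn to the calculation. I commit to the lengths before anything else. The optimised structure has a C8-O4 distance of 2.02 Å at the transition state; the forecast of 1.85 Å for C8-O4 was 0.17 Å too short. Next I take the other new bond. The calculation shows an O9-C3 distance of 2.27 Å, and the forecast of 2.25 Å for O9-C3 was 0.02 Å too short, which counts as a hit. At the product end stand a C8-O4 distance of 1.38 Å at the product end of the path and an O9-C3 distance of 1.43 Å.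

I leave the lengths here. The charges are IAO charges and the bond orders are of Wiberg's kind, in the IAO basis. Along partner A I read a bond order of 1.63 for O9-C6 at the transition state, a bond order of 1.22 for C6-C7 and a bond order of 1.44 for C7-C8. In partner B the carbonyl has a bond order of 1.69 for C3-O4. Now the new bonds. C8-O4 has covered 25% of the way to its product bond order, and O9-C3 has covered 14% of the way to its product bond order. On average the two forming bonds stand at 19% of their change in bond order. I also note a synchronicity of 0.71 at the transition state. What does the transition state look like, then? The blind forecast that the transition state would be central does not hold: this is an early transition state.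

Now the energies. What follows is free energy (low modes after Grimme, 1 M) at B3LYP-D3(BJ)/def2-SVP in the gas phase wherever nothing else is named, with each barrier counted from the separated molecules. The whole step carries a reaction energy in free energy (low modes after Grimme, 1 M) between the separate, relaxed molecules of the two sides at B3LYP-D3(BJ)/def2-SVP in the gas phase that comes to -15.7 kcal/mol. What does it cost to reach the saddle shape? I count 13.5 kcal/mol of electronic energy to distort partner A into its transition-state shape at B3LYP-D3(BJ)/def2-SVP in the gas phase. At this level, the forecaster's guess of no distortion does not hold for partner A as a whole. Next stands 2.2 kcal/mol of electronic energy to distort partner B into its transition-state shape at B3LYP-D3(BJ)/def2-SVP in the gas phase. Then comes an electronic interaction energy of -19.6 kcal/mol between the two distorted partners at the transition state at B3LYP-D3(BJ)/def2-SVP in the gas phase. One number remains, the climb itself. It comes out as a barrier of 9.9 kcal/mol in free energy (low modes after Grimme, 1 M) above the separated molecules at B3LYP-D3(BJ)/def2-SVP in the gas phase. The blind forecast of 18.0 kcal/mol for the barrier in free energy (low modes after Grimme, 1 M) above the separated molecules at B3LYP-D3(BJ)/def2-SVP in the gas phase was 8.1 kcal/mol too high.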